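At the reactant end of the path two separate molecules face each other: `CC(C)(C)[C:1]#[N+:2][CH2-:9]`, in which the tert-butyl group stands on C1, C1 is drawn with a triple bond to the positively charged N2, and N2 carries the negatively charged methylene carbon C9; and `C1[CH:3]=[CH:7]1`, a three-membered ring whose double bond joins C3 and C7. The product `CC(C)(C)[C:1]1=[N:2][CH2:9][C@H:7]2C[C@@H:3]12` holds both fragments in one bicyclic skeleton. Reading the two drawings against each other gives the bond changes. C1-C3 forms and C9-C7 forms, so a five-membered ring of C1, N2, C9, C7 and C3 closes onto the three-membered ring, which survives. C3-C7 drops to a single bond, and the linkage of C1 to N2, drawn triple at the start, is drawn double at the end. The formal charges on N2 and C9 are gone in the product.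

The drawings leave several matters open. Does the path pass through an intermediate? Where on it does the transition state lie? How high is the barrier? How far has each new bond come at the top? On the course of the reaction, the path runs in one stage.

For what comes next, bond orders are Wiberg bond orders in the IAO basis. The energies need a convention as well: the level is B3LYP-D3(BJ)/def2-SVP in the gas phase and the energies are given in electronic energy, unless something else is named; a barrier is counted from the complex of the two partners.

The place to look at now is the top of the energy profile, and there the two gaps between the fragments, from C1 to C3 and from C9 to C7. In the calculation, at 24% of the stretch of the path in which the bonds change the electronic energy at B3LYP-D3(BJ)/def2-SVP in the gas phase is 3.0 kcal/mol above the complex of the two partners, with C1-C3 at 2.50 Å (bond order 0.18), C9-C7 at 2.63 Å (0.17). This point is the saddle point itself: the transition state comes at 24% of the stretch of the path in which the bonds change. As to its character, judged by how far the bond changes have come, the transition state is early. For the pair of new bonds, at the transition state, C1-C3 and C9-C7 are about equally far along. The climb along this path corresponds to a barrier in electronic energy above the complex of the two partners at B3LYP-D3(BJ)/def2-SVP in the gas phase that comes to 3.0 kcal/mol. A single-point energy on the same geometries yields a barrier in electronic energy above the complex of the two partners at ωB97M-V/def2-TZVP//B3LYP-D3(BJ)/def2-SVP in the gas phase that comes to 4.3 kcal/mol.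

Past the saddle point the same two contacts remain the quantities to watch, and one may ask where each passes the midpoint of its change. The computed bond orders show that C1-C3 reaches half of its change at 51% of the stretch of the path in which the bonds change, while C9-C7 reaches half of its change at 49% of that stretch.

What remains is the product side of the path, where the five-membered ring is closing and the energy can be read against the same two distances. On that side, at 73% of the stretch of the path in which the bonds change the electronic energy at B3LYP-D3(BJ)/def2-SVP in the gas phase is 37.0 kcal/mol below the complex of the two partners, with C1-C3 at 2.01 Å (bond order 0.76), C9-C7 at 1.91 Å (0.83).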